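`Fc1ccc(CSC[C:2](c2c[nH]c3ccccc23)=[O:7])cc1.[IrH+:3]<-1<-2<-3<-45(<-[c]6([c-]4(C)[c]1([c]3(C)[c]26C)C)C)<-[NH2:1]CC[N:4]5S(=O)(c1ccc(cc1)C)=O`

Begin with the organic partner, a ketone: C2 carries O7, an indole ring through the carbon next to the ring fusion, and a methylene group that leads through sulfur and another methylene to a fluorophenyl ring. Here are that ketone and its iridium partner, turning into an alcohol and an iridium amido complex: `Fc1ccc(CSC[C:2](c2c[nH]c3ccccc23)=[O:7])cc1.[IrH+:3]<-1<-2<-3<-45(<-[c]6([c-]4(C)[c]1([c]3(C)[c]26C)C)C)<-[NH2:1]CC[N:4]5S(=O)(c1ccc(cc1)C)=O>>Fc1ccc(CSC[C@@H:2](c2c[nH]c3ccccc23)[OH:7])cc1.[Ir+:3]<-1<-2<-3<-45(<-[c-]6(C)[c]4(C)[c]1(C)[c]2([c]36C)C)[N:4](S(c1ccc(cc1)C)(=O)=O)CC[NH:1]5`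

What kind of step is this? The step is the reduction of a carbonyl group by an iridium hydride and the amine bound beside it. What sits on the metal? At the start Ir3 carries pentamethylcyclopentadienyl and a tosylated ethylenediamine. An ethylene bridge joins N1 to N4, and both nitrogens are bonded to Ir3. The whole is neutral, as the charges drawn on the metal and on its ring cancel. OrbMol v2 (a neural network potential) yielded both energies and geometries. Which atoms move? Watch H3 on the metal and H1 on the amine nitrogen. As the drawing has it, C2-H3 and O7-H1 form while Ir3-H3 and N1-H1 break.

Now, what does the drawing leave open? The alcohol carries a defined configuration at C2, yet beyond that the drawing gives you only the connections. Do the partners drift apart? At the start and at the end the two molecules make up one complex. And how does the ketone lie against the metal? The aromatic ring on C2 points away from the ring ligand of Ir3, and the opposite arrangement was not computed.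

Take the shape point by point, beginning with the departing hydrogens. Ir3-H3 runs from 1.59 Å in the starting form to 1.88 Å at the top of the barrier, and in the starting form N1-H1 is 1.02 Å, at the top of the barrier 1.19 Å. What happens at the receiving carbon? C2-H3 is 1.23 Å at the top of the barrier and 1.10 Å in the final form. How far along is the transfer? At the transition state the hydride lies nearer to carbon than to the metal but still bridges both, and the proton is on the move. What angle does the hydride travel through? At the top of the barrier the angle Ir3-H3-C2 comes to 151°. And what about the oxygen end? The saddle-point length of O7-H1 is left out, as the method fixes it less well. In the final form O7-H1 stands at 0.97 Å. Does the heavy frame follow? O7-C2 moves from 1.23 Å through 1.34 Å at the top of the barrier to 1.43 Å, and Ir3-N1 goes from 2.16 Å through 2.10 Å at the top of the barrier to 1.95 Å. Ir3-N4 reads 2.08 Å at the top of the barrier, against 2.09 Å in the starting form and 2.04 Å in the final form.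

Now for the energies. OrbMol v2 was fitted to ωB97M-V/def2-TZVPD, and a small network trained at that level on similar steps corrected the electronic energies. Electronic energies include no zero-point energy, and a hydrogen moves in this step. Numbers mean gas-phase electronic energy, counted from the first minimum. What must you climb? You face a barrier of 22.3 kcal/mol. One conformer and arrangement of the partners was followed, and a lower one may exist. And where do you land? The end lies 7.0 kcal/mol above the start, which leaves 15.3 kcal/mol for the reverse step.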